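Take nothing here on trust, the drawing included. At the reactant end of the path stand two separate molecules, and the whole argument has to start from them and from what the arrow asks of them: `COC/[C:9](C)=[S+:5]/[O-:7].COC(=O)[CH:8]=[CH2:4]>>COC[C@:9]1(C)[S:5][O:7][CH2:4][C@@H:8]1C(=O)OC`.

As drawn, from left to right, this step is a 1,3-dipolar cycloaddition of a sulfine (a thiocarbonyl oxide) to an alkene.

Check the atoms one at a time. On the left, C9 carries a methyl group and a methoxymethyl group and is doubly bonded to S5. S5 bears a positive formal charge and holds O7, which bears a negative formal charge. In the other molecule, C8 carries the ester group and is doubly bonded to the methylene end C4. At this end of the path, nothing joins C9 to C8 or O7 to C4.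

Which atom ends up bonded to which? The labels on the right settle it. C9 is joined to S5 and C8, S5 to O7, O7 to C4, and C4 to C8, and those five atoms close a ring. C8 keeps the ester group, and C9 keeps its methyl and methoxymethyl groups.

Two bonds form: C9-C8 and O7-C4. C9-S5 drops to a single bond. C8-C4 drops to a single bond as well. That much the drawing tells. Where the transition state lies, how high it stands and how the bond changes run along the path are all still open, and the drawing answers none of them.

Two conventions need pinning down. What follows is electronic energy at B3LYP-D3(BJ)/def2-SVP in the gas phase wherever nothing else is named, with each barrier counted from the complex of the two partners. By bond order is meant the Wiberg bond order in the IAO basis.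

Where, then, does the transition state lie? The transition state lies at 48% of the stretch of the path in which the bonds change. Is that early or late? Judged by how far the bond changes have come, the transition state is early.

And how high is it? The climb comes out as a 16.1 kcal/mol barrier in electronic energy above the complex of the two partners at B3LYP-D3(BJ)/def2-SVP in the gas phase. Beside it stands a 24.0 kcal/mol barrier in electronic energy above the complex of the two partners at ωB97M-V/def2-TZVP//B3LYP-D3(BJ)/def2-SVP in the gas phase.

Now look at the two new bonds themselves. What do C9-C8 and O7-C4 measure in this part of the path? 49% into the stretch of the path in which the bonds change, the electronic energy at B3LYP-D3(BJ)/def2-SVP in the gas phase stands at 16.0 kcal/mol above the complex of the two partners; C9-C8 is 2.35 Å long (bond order 0.32), O7-C4 is 1.93 Å long (0.47).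

Do these two bonds change in one sweep or one after the other? Along the path the bonds change in one stage.

And where does each of them reach the midpoint of its change? C9-C8 reaches half of its change at 61% of the stretch of the path in which the bonds change; O7-C4 reaches half of its change at 50% of that stretch.

What do C9-C8 and O7-C4 measure further along? 96% into the stretch of the path in which the bonds change, the electronic energy at B3LYP-D3(BJ)/def2-SVP in the gas phase stands at 15.2 kcal/mol below the complex of the two partners; C9-C8 is 1.78 Å long (bond order 0.86), O7-C4 is 1.45 Å long (0.94).

The point at 96% of that stretch is not the path's end: its energy stands 13.6 kcal/mol above the minimum at the product end of the path. The calculation gives a -28.8 kcal/mol reaction energy in electronic energy between the minima at the two ends of the path at B3LYP-D3(BJ)/def2-SVP in the gas phase. Oxidised sulfur needs a larger basis than def2-SVP. With the geometries unchanged, a better level, ωB97M-V/def2-TZVP, gives this step a reaction energy of -25.4 kcal/mol.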